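In `N#CC[C@@H:8]1[CH2:3][C:1](C(F)(F)F)=[N:4]1>>N#CC/[CH:8]=[N:4]\[C:1](C(F)(F)F)=[CH2:3]` the bond that has to be broken is C3-C8, and none has to be made between atoms that start apart, the ring opening at this one bond. The reactant is a ring of four atoms, three carbons and one nitrogen, with one carbon-nitrogen double bond in it. That double bond joins C1 and N4, and C1 also bears the trifluoromethyl group, which stands outside the ring. C3, the ring neighbour of C1 on its other side, is a methylene group with two hydrogens and no substituent. C8 links C3 to N4 and is a stereocentre as drawn; it bears one hydrogen and a cyanomethyl group, a methylene carbon carrying a cyano group. C1-N4 drops to a single bond, C3-C1 rises to a double bond, and N4-C8 rises to a double bond. The product is an open chain in which N4 stands between these two double bonds, C3 is a methylene end, and C8 bears one hydrogen; across N4-C8 the cyanomethyl group and C1 are drawn on the same side. A card (a summary in numbers, counted over reactions of one class) of this reaction's class rests on 40 reactions that we have computed ourselves; each is, as drawn, a four-electron ring opening of a 1-azetine; they all start from a 1-azetine with a trifluoromethyl group at position 2 and a group at position 4; where a reaction has more than one path, the card counts the one that forms the new carbon-nitrogen double bond in the (Z) form. The level is ωB97M-V/def2-TZVP//B3LYP-D3(BJ)/def2-SVP in the gas phase, the energies are electronic, and a barrier counts from the minimum at the reactant end of the path. Eight of ten barriers of the card lie between 36.0 kcal/mol and 41.2 kcal/mol; the median is 39.2 kcal/mol. With each member left out in turn, the median of the others misses its barrier by 1.6 kcal/mol on the mean and comes within two kcal/mol for 72% of them. Estimated from the other members alone, this reaction's barrier is 39.2 kcal/mol. This reaction's own calculation finds a barrier of 42.5 kcal/mol. The range of eight in ten of the card's barriers has this one over its upper end. The estimate stands 3.3 kcal/mol too low, which is larger than the 1.6 kcal/mol that the card errs by on the mean. At the saddle point, for C3-C8 the card's middle eight tenths run from 2.13 Å to 2.16 Å, the card's estimate is 2.15 Å, the calculated length 2.15 Å.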